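Which groups sit on or next to the reacting atoms? The step as drawn is `Clc1ccc([C:9]([CH:3]=[C:4]=[O:10])=[O:1])cc1.C[C:7]#[C:6]C>>C[c:7]1[o:1][c:9](-c2ccc(Cl)cc2)[cH:3][c:4](=[O:10])[c:6]1C`. As drawn, from left to right, this step is a [4+2] cycloaddition of an alpha-oxoketene with an alkyne to a 4H-pyran-4-one.

What is the first reactant? Its chain starts at the ketene carbon C4, which is doubly bonded to both O10 and C3. C3 bears one hydrogen and a single bond to C9. C9 is a ketone carbon: O1 is its carbonyl oxygen, and a para-chlorophenyl ring is its other substituent. O1, one of the two atoms that react here, bears nothing beyond C9.

What is the second reactant? It is an alkyne in which a triple bond joins C7 and C6, and each of these two carbons bears one methyl group. Both ends carry the same group, so exchanging C7 and C6 in the drawing gives the same product.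

What is the product? It is a single molecule built on a six-membered ring of O1, C9, C3, C4, C6 and C7. The ring holds one oxygen, and O10 stands outside it as the carbonyl oxygen on C4.

Which bonds are new? Two bonds form, O1-C7 and C4-C6, and each joins an atom of the first reactant to an atom of the alkyne.

Which bonds are gone? No pair of bonded atoms is parted. O1-C9 drops to a single bond, and C3-C4 drops to a single bond. C9-C3 rises to a double bond. C7-C6, a triple bond in the alkyne, is a double bond in the ring.

The geometries come from B3LYP-D3(BJ)/def2-SVP and stay the same at both levels; all energies are electronic energies in the gas phase; each reaction energy is taken between the separate, relaxed molecules of the two sides. From B3LYP-D3(BJ)/def2-SVP to B3LYP-D3(BJ)/def2-TZVP this step's reaction energy goes from -61.2 kcal/mol to -53.5 kcal/mol; the shift is +7.7 kcal/mol. For this class (277 counted steps), the shift has a median of +7.7 kcal/mol, eight of ten from +7.0 kcal/mol to +8.8 kcal/mol; this step, one of those counted, lies inside that span. With a further step of this class in hand, the estimate of the reaction energy at B3LYP-D3(BJ)/def2-TZVP is the value at B3LYP-D3(BJ)/def2-SVP plus 7.7 kcal/mol; the margin is 1.1 kcal/mol, as far as that span reaches from the median; the margin is on the shift between the two levels alone, not on how accurate either level is. Worked on this step, -61.2 kcal/mol plus 7.7 kcal/mol makes -53.5 kcal/mol: the value at B3LYP-D3(BJ)/def2-TZVP, to the tenth.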